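`C[Se:5]C1OCCO1.FC(F)(F)[C:1](=[O:7])[O:3][OH:9]`

Trust nothing that has not been looked at, and begin with what is drawn. Se5 carries a methyl group and a ring carbon. The ring has five members, three carbon atoms and two oxygen atoms. The ring carbon on Se5 stands between the two ring oxygens. In the other molecule, C1 bears a trifluoromethyl group, the doubly bonded O7 and the singly bonded O3. O3 is joined to O9, and O9 carries H9. The reaction as drawn is `C[Se:5]C1OCCO1.FC(F)(F)[C:1](=[O:7])[O:3][OH:9]>>C[Se@:5](C1OCCO1)=[O:9].FC(F)(F)[C:1]([OH:7])=[O:3]`. The step drawn here, read from left to right, is an oxidation of a selenide to the selenoxide by a peracid.

Compare the two sides atom by atom. On the right, O9 stands doubly bonded on Se5, the former H9 sits on O7, and C1 holds O3 as its doubly bonded oxygen. Se5-O9 forms and H9-O7 forms. O9-H9 breaks and O9-O3 breaks. O3-C1 rises to a double bond, and C1-O7 drops to a single bond. The drawing shows where each atom ends up. It leaves open where the transition state lies and in what order these bonds change. Both have to come from the calculation, and two conventions apply to what it gives. Energies are given in electronic energy at B3LYP-D3(BJ)/def2-SVP in the gas phase and a barrier is counted from the complex of the two partners, unless something else is named. Bond orders are Wiberg bond orders in the IAO basis.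

How long are Se5-O9 and O9-O3 close to the reactant end? 1% into the stretch of the path in which the bonds change, the electronic energy at B3LYP-D3(BJ)/def2-SVP in the gas phase stands at 7.1 kcal/mol above the complex of the two partners; Se5-O9 is 2.66 Å long (bond order 0.17), H9-O7 is 1.98 Å long (0.05), O9-H9 is 0.98 Å long (0.78), O9-O3 is 1.55 Å long (0.80). Where, then, does the transition state lie? The transition state lies at 6% of the stretch of the path in which the bonds change. And how high is it? In the calculation the climb comes out as a barrier of 7.3 kcal/mol at B3LYP-D3(BJ)/def2-SVP in the gas phase, in electronic energy, above the complex of the two partners. Beside it stands a barrier of 11.1 kcal/mol at ωB97M-V/def2-TZVP//B3LYP-D3(BJ)/def2-SVP in the gas phase, in electronic energy, above the complex of the two partners. How far have the bonds come at that saddle point? Judged by how far the bond changes have come at the transition state, 9% on average (under 40% early, over 60% late), the transition state is early; the per cent of the stretch says where it lies on the way, which is another measure.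

Do O9-O3 and O9-H9 change together, or one after the other? Along the path O9-O3 changes before O9-H9. By what point has O9-O3 made its change by half? O9-O3 has made half of its change by 22% of the stretch of the path in which the bonds change. And Se5-O9, the bond that replaces it on O9? Se5-O9 has made half of its change by 31% of that stretch. Does O9-H9 keep pace with Se5-O9? Along the path O9-H9 lags behind Se5-O9. What of H9 itself: do H9-O7 and O9-H9 go separately? Along the path H9-O7 and O9-H9 change together. The path runs in two stages through a single transition state, with no minimum between them.

The hydrogen is the atom still to check. How do O9-H9 and H9-O7 stand near the far end of the stretch? 99% into the stretch of the path in which the bonds change, the electronic energy at B3LYP-D3(BJ)/def2-SVP in the gas phase stands at 25.7 kcal/mol below the complex of the two partners; Se5-O9 is 1.74 Å long (bond order 1.04), H9-O7 is 1.13 Å long (0.54), O9-H9 is 1.38 Å long (0.31), O9-O3 is 2.54 Å long (0.01). From the point at 99% of that stretch the energy has 15.3 kcal/mol yet to fall to the minimum at the product end of the path. For the step as drawn, the calculation has a -41.0 kcal/mol reaction energy at B3LYP-D3(BJ)/def2-SVP in the gas phase, in electronic energy, between the minima at the two ends of the path.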